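Which bonds have to be made and broken, by their atom labels? You read them off this reaction: `CC(=O)[C:4]1=[CH:1][C@H:9](C)[C:5](=O)[O:3][CH2:8]1>>CC(=O)[C:4](/[CH:1]=[CH:9]/C)=[CH2:8].O=[C:5]=[O:3]`. The step drawn here, read from left to right, is a retro-hetero-Diels-Alder loss of carbon dioxide from a 3,6-dihydro-2-pyranone to a diene. C9-C5 and C8-O3 break, and no bond has to be made between atoms that start apart. What is the reactant? It is a six-membered ring of C4, C1, C9, C5, O3 and C8, with a double bond between C4 and C1. What sits at those atoms? C4 carries an acetyl group, C1 one hydrogen, C9 one hydrogen and a methyl group on a drawn stereocentre, C5 its carbonyl oxygen besides O3, and C8 two hydrogens. And the products? C5 and O3 leave with that carbonyl oxygen as carbon dioxide, where O3-C5 rises to a double bond. The other product is an open chain. You see C8 as a methylene end on C4: C4-C8 rises to a double bond, C1-C4 drops to a single bond, and C9-C1 rises to a double bond, drawn trans. No structure was relaxed in a solvent model: each such model acts on the gas-phase geometries as they are; barriers are told in electronic energy, at B3LYP-D3(BJ)/def2-SVP; each barrier stands above the reactant at its lowest located minimum. For this step a barrier of 38.6 kcal/mol in a conductor-like polarizable continuum model of acetonitrile stands beside one of 38.8 kcal/mol in the SMD (solvation model based on density) continuum model of acetonitrile, and the shift is +0.2 kcal/mol. Across the 493 steps counted in this class, the shifts centre on a median of +0.7 kcal/mol, with eight of ten inside +0.3 kcal/mol to +1.1 kcal/mol; this step belongs to those counted and lies below that span. When a further step of the class is taken up, add 0.7 kcal/mol to its barrier in the conductor-like model of acetonitrile to estimate the one in the SMD model of acetonitrile; that estimate has a margin of 0.4 kcal/mol, the span's greatest distance from the median; such a margin leaves each model's own error aside; the margin of this class is larger than half of its median shift (0.4 kcal/mol against 0.7 kcal/mol): in eight of ten counted steps the barrier shifts the same way, by +0.3 kcal/mol at one end and +1.1 kcal/mol at the other. With this step's own numbers the rule reads 38.6 kcal/mol plus 0.7 kcal/mol, or 39.3 kcal/mol, and the calculation in the SMD model of acetonitrile has 38.8 kcal/mol, and that leaves 0.5 kcal/mol, outside the margin; with nothing added the gap would be 0.2 kcal/mol: on this step the rule does worse than leaving the barrier as it is.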